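Four bonds change in the step `N#Cc1ccc([C@H:4]2[CH2:9][CH:5]=[N:2]2)cc1>>N#Cc1ccc(/[CH:4]=[N:2]\[CH:5]=[CH2:9])cc1`: C9-C4, C9-C5, N2-C4 and C5-N2. The reactant `N#Cc1ccc([C@H]2CC=N2)cc1` is a four-membered ring of three carbon atoms and one nitrogen atom, and its one double bond within the ring joins a carbon atom to the nitrogen atom. The product `C=C/N=C\c1ccc(C#N)cc1` has no such ring: it is an open chain with two double bonds, one between carbon and nitrogen and one between two carbon atoms. As drawn, from left to right, this step is a four-electron ring opening of a 1-azetine.

Going round the ring of the reactant, C4 is joined to N2 and to C9, C9 is joined to C5, and C5 is joined back to N2 by the double bond. C9-C4 breaks. That is the one connection between atoms that is lost, and no pair of atoms becomes newly connected in this step. C9-C5 rises to a double bond. N2-C4 rises to a double bond. C5-N2 drops to a single bond. The atoms of the ring thus become a chain that runs C4, N2, C5, C9, and in that chain the single bond C5-N2 stands between the double bonds N2-C4 and C9-C5.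

The reacting atoms differ in what they carry. C4 bears one hydrogen atom and an aryl group, a benzene ring with a cyano group in the para position to C4. The cyano group and the benzene ring stand outside the four changing bonds, and both appear unchanged in the product. C9 is a methylene group: in the reactant it links C4 and C5, and in the product it is the methylene end of the chain. C5 bears one hydrogen atom, and N2 bears neither hydrogen nor any substituent. One end of the breaking bond, C4, therefore carries the aryl group, and the other end, C9, carries two hydrogen atoms. With its four different substituents, C4 is a stereocentre in the reactant. In the product it is a doubly bonded carbon atom and no stereocentre, and the drawing places the aryl group and C5 cis across N2-C4.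

A bond's progress is the share made of its change in Wiberg bond order from end to end of the path; the energies, electronic, in the gas phase, at B3LYP-D3(BJ)/def2-SVP, count from the minimum at the reactant end of the path. The barrier comes to 34.2 kcal/mol, the reaction energy to -6.4 kcal/mol. The saddle point in numbers: C9-C4 2.16 Å (bond order 0.53). The breaking bond has come 47% of its way at the saddle point; the 284 steps of its class computed alike show a median of 46%, eight of ten between 44% and 50%: this step lies inside that span. These steps split at their median reaction energy, -6.2 kcal/mol: the more downhill half has its saddle points at a median of 45%, the other half at 47%: in this class the bonds have come less far at the saddle points of the more downhill steps; this step is of the more downhill half. Beside two other classes computed alike, from the most downhill on, each with its median reaction energy and the median of how far the bonds have come at its saddle points: a 1,3-dipolar cycloaddition of an azomethine ylide to an alkene, 258 steps: -43.0 kcal/mol, 27%; a 1,3-dipolar cycloaddition of a nitrone to an alkene, 415 steps: -20.9 kcal/mol, 39%; this step's class, 284 steps: -6.2 kcal/mol, 46%. Within 4 points of the median of this step's class: there lie eight of ten or more of its steps, and so much a next step of the class has to allow for; less far the more downhill that next step is.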